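Start with the drawing and with what sits on each atom that takes part: `C/C(N)=[C:6](C)\[C:3](=[C:1](/C)O)[NH2:4]>>C/C(N)=[C:6](/C)[C:1](C)(O)[C-:3]=[NH2+:4]`. In this step, as in every member of its class, a carbon-carbon bond forms, a carbon-carbon bond breaks, a carbon-nitrogen single bond becomes a double bond and a carbon-carbon double bond becomes a single bond; the members are steps that start from one molecule, all from a public data set and recomputed here. In the steps of one class the same bonds change and the same ones share an atom; the members have at most 10 non-hydrogen atoms.

The reactant is one open-chain molecule. Its backbone is four carbons in a row, joined by a double, a single and a double bond. C1 stands at one end of that backbone and carries a methyl group and a hydroxyl group. C3 is its double-bond partner and carries an amino group, whose nitrogen is N4. C6 is joined to C3 by the single bond of the backbone and carries a second methyl group. Its double bond runs to the unlabelled fourth carbon, which bears a third methyl group and a second amino group. C1, C3 and C6 carry no hydrogen, and N4 carries two.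

In the step, C3-C6 breaks and C1-C6 forms. The unit built on C6 is attached at C3 in the reactant and at the neighbouring C1 in the product. C3-C1 drops to a single bond, and C3-N4 rises to a double bond. At the saddle point C1, C3 and C6 form a three-membered ring, with N4 outside it.

The product is an isomer of the reactant, and C1 in it has four single bonds: to its methyl group, its hydroxyl group, C3 and C6. C3 has just two neighbours, C1 and N4, and is drawn with a formal negative charge, while N4 is drawn with a formal positive charge.

B3LYP-D3(BJ)/def2-SVP for energies, geometries and harmonic frequencies alike, an ideal gas at 298.15 K and 1 atm; in this class one molecule passes through the saddle point, and barriers count from the minimum at the reactant end of the path. From electronic to Gibbs free energy a barrier adds three changes: zero-point energy, thermal enthalpy, and entropy times minus the temperature. This step's barrier: 66.8 kcal/mol in electronic energy, 64.6 kcal/mol in free energy; the correction is -2.2 kcal/mol. -1.6 kcal/mol is the median correction over 110 of the class's steps, and -2.5 kcal/mol to -0.8 kcal/mol holds four in five of them; the step told here lies inside that range. On a further step of the class take 1.6 kcal/mol off the electronic barrier and keep a margin of 0.9 kcal/mol: that held in at least four of five counted steps. The rule's answer for this step is 65.2 kcal/mol, the calculated barrier 64.6 kcal/mol; they part by 0.6 kcal/mol: inside the margin.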